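Start with the ring of atoms in which the bonds change, and read it from the reaction `C[C:3]1([C:6](N)=[CH2:2])N[C:5]1(C)[CH3:1]>>C/[C:3](N[C:5](C)=[CH2:1])=[C:6](/N)[CH3:2]`: at the saddle point, C1, C5, C3, C6, C2 and H1 form a ring of six atoms. The steps of one class all share one pattern of changing bonds between the same elements; in this step a carbon-hydrogen bond forms, a carbon-carbon bond breaks, a carbon-hydrogen bond breaks, two carbon-carbon single bonds become double bonds and a carbon-carbon double bond becomes a single bond; the members are steps that start from one molecule, taken from two public data sets and computed anew. In the steps of one class the same bonds change and the same ones share an atom; the members have at most 10 non-hydrogen atoms. What is the starting molecule? Drawn as `[CH2:2]=[C:6](N)[C:3]1(C)N[C:5]1(C)[CH3:1]`, it is an aziridine, a three-membered ring of C3, C5 and a nitrogen that carries one hydrogen. C3 carries a methyl group and C6. C6 carries an amino group and is double-bonded to the methylene end C2. C5 carries another methyl group and C1, and C1 is itself a methyl group, with H1 as one of its three hydrogens. Which bonds to hydrogen change? C1-H1 breaks and C2-H1 forms. Which bond of the three-membered ring breaks? That is C3-C5, and the ring opens. And the carbon skeleton? C5-C1 rises to a double bond, C3-C6 rises to a double bond, and C2-C6 drops to a single bond. What is new in the product, `[CH2:1]=[C:5](C)N/[C:3](C)=[C:6](/[CH3:2])N`? It is an open-chain amine whose nitrogen joins two alkenyl carbons: C5 now bears the methylene end C1, C3 is double-bonded to C6, and C2 on C6 is now a methyl group. The two barriers told here count from the minimum at the reactant end of the path; in this class one molecule passes through the saddle point; all at B3LYP-D3(BJ)/def2-SVP, geometries and harmonic frequencies too, as an ideal gas at 298.15 K and 1 atm. A Gibbs free energy of activation adds to the electronic barrier the changes in zero-point energy, thermal enthalpy and, times minus the temperature, entropy. This step has an electronic barrier of 53.8 kcal/mol; in free energy it stands at 50.6 kcal/mol: a correction of -3.2 kcal/mol. 41 steps of the class are counted: their median correction is -3.9 kcal/mol, and four of five run from -5.4 kcal/mol to -2.7 kcal/mol; this step's correction lies inside that range. On a further step of the class take 3.9 kcal/mol off the electronic barrier and keep a margin of 1.5 kcal/mol: that held in at least four of five counted steps. For this step the median correction gives 49.9 kcal/mol, the computed barrier 50.6 kcal/mol: a gap of 0.7 kcal/mol, inside the margin.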